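The bonds to settle can be read from the labels in `C(c1c(Cl)c(ccc1)NC([C@H](c1ccc(Cl)cc1)[C@H](C(F)(F)F)C)=O)[C:8]1CC1.[CH2:6]=[CH:3]C#N>>c1c(ccc(Cl)c1)[C@H]([C@H](C(F)(F)F)C)C(Nc1cccc(C[C:8]2([CH2:6][CH:3]C#N)CC2)c1Cl)=O`. C8-C6 forms, C6-C3 falls to a single bond, and the drawn structures show no bond that breaks. C8 is a member of a three-membered ring in the substrate, and it also carries a methylene group linking it to the chlorinated benzene ring. C6 is the methylene end of the acrylonitrile, while C3 carries the cyano group and one hydrogen. The three-membered ring and the cyano group stand on both sides as drawn.

In kind, the step is an addition of a carbon radical to an alkene that bears an acceptor group.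

A careful reader needs answers to a few questions before accepting any account of this step. How close do C8 and C6 come at the saddle point? How much has C6-C3 stretched there? How large is the barrier, and where does the step finish?

Take the new bond first. The optimised transition state shows C8-C6 measuring 2.40 Å in the transition state. Against that stands a C8-C6 distance of 1.53 Å at the path's product end. The next bond to ask about is C6-C3. Here the calculation shows C6-C3 measuring 1.33 Å at the path's reactant end, a C6-C3 distance of 1.35 Å in the transition state and a C6-C3 distance of 1.49 Å at the product end of the path.

Only now can the energy be asked about. Energies and coordinates were taken from OrbMol v2, a neural network potential. For the energies, barriers start from the two partners' complex, as gas-phase free energy (low modes treated after Grimme, 298 K, 1 atm). What does the step cost? It has a barrier of 4.4 kcal/mol. And where does it finish? The computed answer is a reaction energy of -31.2 kcal/mol between the two end minima. Only one starting conformer and arrangement of the partners was followed. The potential approximates ωB97M-V with def2-TZVPD.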